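`C/[CH:3]=[CH:7]/CCC/[CH:2]=[CH:8]/[CH:4]=[CH:1]/Cl`

I read the drawing first. C1 carries a chlorine. C3 carries a methyl group. C7 and C2 are linked by a chain of three methylene groups. C8 and C4 carry no substituent. The step as drawn: `C/[CH:3]=[CH:7]/CCC/[CH:2]=[CH:8]/[CH:4]=[CH:1]/Cl>>C[C@H:3]1[C@@H:7]2CCC[C@@H:2]2[CH:8]=[CH:4][C@@H:1]1Cl`. The step drawn here, read from left to right, is an intramolecular Diels-Alder reaction.

Now I commit to the bonds. C2-C7 forms. C1-C3 forms. C8-C4 rises to a double bond. C2-C8 drops to a single bond. C4-C1 drops to a single bond. C7-C3 drops to a single bond. So the drawn product holds a six-membered ring and a five-membered ring, and the two rings share one bond.

A blind forecast comes next. The forecaster reasoned that the diene and the alkene were not strongly polarized. It expected a concerted path in one stage. The forecaster reasoned that the tether would hold C7 and C2 close from the outset, so C2-C7 should change before C1-C3. It thought the chlorine on C1 and the methyl group on C3 would impede the closing of C1-C3. The forecaster reasoned that the reaction would be strongly exothermic, which would keep the transition state from being late. It expected a central transition state. The forecaster judged that an unactivated diene and a simple alkene would set the size of the barrier.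

Now I leave the expectations and walk the path. Unless something else is named, an energy here is an electronic energy at B3LYP-D3(BJ)/def2-SVP in the gas phase and a barrier is counted from the minimum at the reactant end of the path. The bond orders are of Wiberg's kind, in the IAO basis. I watch two pairs of atoms, C2 with C7 and C1 with C3. Once 24% of the stretch of the path in which the bonds change lies behind, the electronic energy at B3LYP-D3(BJ)/def2-SVP in the gas phase has come to 16.8 kcal/mol above the minimum at the reactant end of the path; C2-C7 measures 2.45 Å (bond order 0.14), C1-C3 measures 2.50 Å (0.14).

Where does the transition state lie? The transition state is reached at 45% of the stretch of the path in which the bonds change. As for the character of that saddle point, the blind forecast that the transition state would be central does not hold: early or late is judged here by the bond orders: on average the two forming bonds have come 36% of their way at the transition state (early under 40%, late over 60%), which makes it early; the place on the way, in per cent of the stretch, is a second measure.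

Do C2-C7 and C1-C3 change together or one after the other? The blind forecast that C2-C7 would change before C1-C3 along the path does not hold: along the path C2-C7 and C1-C3 change together.

How many stages does the path have? The forecast that the path would run in one stage holds: along the path the bonds change in one stage.

I turn to the height of the pass. How high is the barrier? It comes to a 26.4 kcal/mol barrier in electronic energy above the minimum at the reactant end of the path at ωB97M-V/def2-TZVP//B3LYP-D3(BJ)/def2-SVP in the gas phase. Beside it stands a 21.3 kcal/mol barrier in electronic energy above the minimum at the reactant end of the path at B3LYP-D3(BJ)/def2-SVP in the gas phase. The blind forecast of 24.0 kcal/mol for the barrier in electronic energy above the minimum at the reactant end of the path at B3LYP-D3(BJ)/def2-SVP in the gas phase lies 2.7 kcal/mol over the calculated value.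

I go back to C2-C7 and C1-C3 one more time. Once 97% of the stretch of the path in which the bonds change lies behind, the electronic energy at B3LYP-D3(BJ)/def2-SVP in the gas phase has come to 18.4 kcal/mol below the minimum at the reactant end of the path; C2-C7 measures 1.69 Å (bond order 0.92), C1-C3 measures 1.69 Å (0.92). The path goes on beyond the point at 97% of that stretch: the energy there is still 17.8 kcal/mol above the minimum at the product end of the path. The calculation gives a reaction energy of -36.2 kcal/mol in electronic energy between the minima at the two ends of the path at B3LYP-D3(BJ)/def2-SVP in the gas phase.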